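Look at the reacting atoms in `C[C:2](C)=[S+:6][O-:9].O=C(C(F)(F)F)[C:3]1=[CH:4]CCC1>>C[C:2]1(C)[S:6][O:9][C@H:4]2CCC[C@@:3]12C(=O)C(F)(F)F`: C2 carries two methyl groups, C3 carries a carbonyl group that bears a trifluoromethyl group, and C4 carries one hydrogen. As drawn, from left to right, this step is a 1,3-dipolar cycloaddition of a sulfine (a thiocarbonyl oxide) to an alkene. The group on the reacting carbon of the ring sits under the dipole's middle atom, and the ring that holds the reacting double bond points away from that atom.

What is the sulfine here? C2 is doubly bonded to S6, which has a formal positive charge, and S6 is singly bonded to O9, which has a formal negative charge. And the alkene? It is a five-membered carbon ring whose one double bond joins C3 and C4, while three methylene groups complete the ring between them.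

What stands on the right? You see one molecule with two five-membered rings that share the C3-C4 bond. Which bonds are new? C2-C3 forms, and O9-C4 forms. The new ring holds C2, S6, O9, C4 and C3, in that order around it. What is gone? C2-S6 drops to a single bond, and C3-C4 drops to a single bond. The formal charges on S6 and O9 are gone as well, and S6 now has single bonds to C2 and O9. Look at the neighbours of C3 in the product: C2, C4, the carbonyl carbon and a ring methylene. C4 has O9, C3, its hydrogen and a ring methylene. Both C3 and C4 are stereocentres, drawn with a defined configuration.

The geometries come from B3LYP-D3(BJ)/def2-SVP and stay the same at both levels; reaction energies are differences between the separate, relaxed molecules of the two sides; all energies are electronic energies in the gas phase. This step's reaction energy is -33.6 kcal/mol at B3LYP-D3(BJ)/def2-SVP and -13.3 kcal/mol at B3LYP-D3(BJ)/def2-TZVP: a shift of +20.3 kcal/mol. In this class, with 512 steps counted, the same change of level shifts the reaction energy by +18.3 kcal/mol in the median, by +17.3 kcal/mol to +19.8 kcal/mol in eight of ten; not among those counted, this step lies over that span. For a further step of this class, its reaction energy at B3LYP-D3(BJ)/def2-SVP plus 18.3 kcal/mol stands for the one at B3LYP-D3(BJ)/def2-TZVP; the margin is 1.5 kcal/mol (how far the span above reaches from its median); that margin is on the change of level alone. On this step: -33.6 kcal/mol plus 18.3 kcal/mol gives -15.3 kcal/mol; at B3LYP-D3(BJ)/def2-TZVP the calculation gives -13.3 kcal/mol; 2.0 kcal/mol apart, outside the margin. With the geometries unchanged, a better level, ωB97M-V/def2-TZVP, gives this step a reaction energy of -26.7 kcal/mol.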